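Two bonds form and one breaks in `CS[C:8]#[CH:4].C[S:9][OH:1]>>CS[C:8](=[CH2:4])[S@@:9](C)=[O:1]`: C4-H1 and C8-S9 form, and O1-H1 breaks. I read it the way I read any scheme on a page. The hydrogen H1 leaves O1 and ends up on C4, the alkyne carbon that already carries a hydrogen. S9 keeps its methyl group and O1, and picks up C8, the carbon with the methylthio group. In the product C8 holds two sulfur atoms, C4 is a methylene end, and O1 stays on S9 as the sulfoxide oxygen.

As drawn, from left to right, this step is a syn addition of a sulfenic acid to an alkyne over five centres, giving the vinyl sulfoxide.

The saddle point and the minima on both sides were optimised at B3LYP-D3(BJ)/def2-SVP, and every other level here is a single point on those structures. A barrier in a paper is always a barrier at some level, and that leaves me with plain questions. How high is this barrier at the level that found the saddle point? What do the other levels give for the very same structures? What reaction energy comes with each, and how far does each barrier lie from the geometry's own number?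

To set the terms, here the level is B3LYP-D3(BJ)/def2-SVP in the gas phase, energies are told in electronic energy and a barrier is measured from the separated molecules, save where something else is named. The calculation puts this step at a barrier of 4.2 kcal/mol at B3LYP-D3(BJ)/def2-SVP in the gas phase, in electronic energy, above the separated molecules. Change the basis set alone, and the step has a barrier of 6.4 kcal/mol at B3LYP-D3(BJ)/def2-TZVP//B3LYP-D3(BJ)/def2-SVP in the gas phase, in electronic energy, above the separated molecules. Change the functional alone, and it has a barrier of 2.0 kcal/mol at PBE0-D3(BJ)/def2-SVP//B3LYP-D3(BJ)/def2-SVP in the gas phase, in electronic energy, above the separated molecules. A third single point differs from the geometry's level in functional and basis set alike, and it comes to a barrier of 14.1 kcal/mol at ωB97X-D/6-311+G(d,p)//B3LYP-D3(BJ)/def2-SVP in the gas phase, in electronic energy, above the separated molecules.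

Now the other end of the step, the vinyl sulfoxide against the two starting molecules. The geometry's own level comes to a -28.7 kcal/mol reaction energy at B3LYP-D3(BJ)/def2-SVP in the gas phase, in electronic energy, between the separate, relaxed molecules of the two sides. The change of basis set gives a -34.0 kcal/mol reaction energy at B3LYP-D3(BJ)/def2-TZVP//B3LYP-D3(BJ)/def2-SVP in the gas phase, in electronic energy, between the separate, relaxed molecules of the two sides. The change of functional gives a -32.9 kcal/mol reaction energy at PBE0-D3(BJ)/def2-SVP//B3LYP-D3(BJ)/def2-SVP in the gas phase, in electronic energy, between the separate, relaxed molecules of the two sides. The third single point gives a -25.3 kcal/mol reaction energy at ωB97X-D/6-311+G(d,p)//B3LYP-D3(BJ)/def2-SVP in the gas phase, in electronic energy, between the separate, relaxed molecules of the two sides.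

Back to the barrier, with each level set against the geometry's own, in the same order. From B3LYP-D3(BJ)/def2-SVP to B3LYP-D3(BJ)/def2-TZVP//B3LYP-D3(BJ)/def2-SVP the barrier, counted from the separated molecules, rises by 2.2 kcal/mol; both barriers are in electronic energy in the gas phase. For the change of functional, from B3LYP-D3(BJ)/def2-SVP to PBE0-D3(BJ)/def2-SVP//B3LYP-D3(BJ)/def2-SVP the barrier, counted from the separated molecules, falls by 2.2 kcal/mol; both barriers are in electronic energy in the gas phase. And for the third single point, from B3LYP-D3(BJ)/def2-SVP to ωB97X-D/6-311+G(d,p)//B3LYP-D3(BJ)/def2-SVP the barrier, counted from the separated molecules, rises by 9.9 kcal/mol; both barriers are in electronic energy in the gas phase. Outside that comparison, ωB97M-V/def2-TZVP, which benchmarks usually find more accurate, gives this step a barrier of 11.6 kcal/mol and a reaction energy of -32.3 kcal/mol on the same geometries.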